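What share of its path has the step `CC[NH+:5](CC)[BH3-:7].C[CH:4]=[O:3]>>CC[N:5](CC)[BH2:7].C[CH2:4][OH:3]` covered at its saddle point, and where does that place it among the steps of its class?

Two bonds have to be made, H5-O3 and H7-C4, and two have to be broken, H5-N5 and B7-H7. As drawn, from left to right, this step is a transfer of two hydrogens from an amine borane to a carbonyl group.

The amine borane on the left is diethylamine borane. Its nitrogen, N5, carries two ethyl groups, the hydrogen H5 and the boron B7, four bonds in all, and it is drawn with a positive formal charge. B7 carries N5, H7 and two other hydrogens, again four bonds, and it is drawn with a negative formal charge. The carbonyl partner is acetaldehyde. Its carbon, C4, bears a methyl group and one hydrogen of its own besides the doubly bound oxygen O3, and O3 has no other neighbour.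

Now the account of the step. H5 leaves N5 and ends on O3. H7 leaves B7 and ends on C4. The hydrogen on nitrogen thus goes to oxygen, and the hydrogen on boron goes to carbon. The C4-O3 bond drops to a single bond. On the right stand two neutral molecules. One is ethanol: C4 holds the methyl group, its original hydrogen, the former H7 and O3, and O3 holds C4 and the former H5. The other is the aminoborane: N5 keeps both ethyl groups and its link to B7, and B7 keeps its two remaining hydrogens. The formal charges on N5 and B7 are gone in this drawing, and the link between these two atoms is drawn as a single bond on both sides. None of the bonds within the ethyl groups or the methyl group is made or broken.

The four bonds to watch along the path are these same H5-O3, H7-C4, H5-N5 and B7-H7. How far has each of them come at the saddle point, and how high is the barrier?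

Energies are electronic, at B3LYP-D3(BJ)/def2-SVP in the gas phase, counted from the complex of the two partners; how far a bond has come means the share made of its change in Wiberg bond order between the path's two ends. This step's barrier is 12.6 kcal/mol and its reaction energy -13.1 kcal/mol. The saddle point has H5-O3 at 1.35 Å (bond order 0.30), H7-C4 at 1.35 Å (bond order 0.46), H5-N5 at 1.15 Å (bond order 0.58) and B7-H7 at 1.39 Å (bond order 0.48). At the saddle point the four forming and breaking bonds have come 40% of their way on the mean; its class, 97 steps computed alike, has a median of 38%, with eight of ten from 35% to 41%: this step lies at the upper edge of that span. Halved at the median of their reaction energies, -15.3 kcal/mol, these steps show a median of 38% at the saddle points of the more downhill half and of 39% in the other half: in this class the two halves do not part clearly; this step is of the less downhill half. Taken class by class, 87 classes computed alike: the classes' saddle points lie at a median of 27% in the third with the most downhill median reaction energies (-107.9 kcal/mol to -31.5 kcal/mol), 39% in the middle third, 51% in the third at the uphill end (-9.5 kcal/mol to +39.7 kcal/mol); this step's class, at -15.3 kcal/mol, belongs to the middle third; for related steps textbooks know this direction, the more downhill the earlier the saddle point, as the Hammond postulate.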